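`c1ccc([C:4](=[O:8])[N-:6][N+:2]#[C:5]c2ccccn2)cc1`

Trust only what the drawing shows, and read that first. On the left, C4 carries a phenyl ring and a double bond to O8, and its third neighbour is N6, which bears a formal negative charge. N6 is joined to N2, which bears a formal positive charge and a triple bond to C5. C5 carries a pyridine ring, joined through the carbon next to the ring nitrogen. The step as drawn is `c1ccc([C:4](=[O:8])[N-:6][N+:2]#[C:5]c2ccccn2)cc1>>c1ccc(-[c:4]2[o:8][c:5](-c3ccccn3)[n:2][n:6]2)cc1`. The step drawn here, read from left to right, is a ring closure of an N-acyl nitrile imine to a 1,3,4-oxadiazole.

The chain runs O8, C4, N6, N2, C5, so a bond between its two ends closes a ring. The product is drawn with a five-membered ring. Its atoms are O8, C4, N6, N2 and C5, with the phenyl ring still on C4 and the pyridine ring still on C5. One bond forms, C5-O8, and none is drawn as breaking. C4-O8 drops to a single bond, N2-C5 drops from a triple to a double bond, and N6-C4 gains double-bond character. Neither N2 nor N6 carries a formal charge on the right.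

The drawing leaves the energies open, and the place of the transition state with them. Two conventions come first. The level is B3LYP-D3(BJ)/def2-SVP in the gas phase and the energies are given in electronic energy, unless something else is named; a barrier is counted from the minimum at the reactant end of the path. By bond order is meant the Wiberg bond order in the IAO basis. Along the path the bonds change in one stage.

Take C5-O8 on the climb. How long is it there, and how high does the energy stand? 26% into the stretch of the path in which the bonds change, the electronic energy at B3LYP-D3(BJ)/def2-SVP in the gas phase stands at 6.7 kcal/mol above the minimum at the reactant end of the path; C5-O8 is 2.34 Å long (bond order 0.19).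

Where does the transition state lie? The transition state comes at 31% of the stretch of the path in which the bonds change. Judged by how far the bond changes have come, the transition state is early.

How high, then, is the barrier? The computed path has a barrier in electronic energy above the minimum at the reactant end of the path at B3LYP-D3(BJ)/def2-SVP in the gas phase that comes to 6.8 kcal/mol. Beside it stands a barrier in electronic energy above the minimum at the reactant end of the path at ωB97M-V/def2-TZVP//B3LYP-D3(BJ)/def2-SVP in the gas phase that comes to 5.3 kcal/mol.

The ring bond is the one to press on. At what point of the stretch does C5-O8 reach the middle of its change? C5-O8 reaches half of its change at 63% of the stretch of the path in which the bonds change.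

And further on, how long is C5-O8, and where does the energy stand? 98% into the stretch of the path in which the bonds change, the electronic energy at B3LYP-D3(BJ)/def2-SVP in the gas phase stands at 19.4 kcal/mol below the minimum at the reactant end of the path; C5-O8 is 1.46 Å long (bond order 1.00). The point at 98% of that stretch is not the path's end: its energy stands 10.4 kcal/mol above the minimum at the product end of the path. The calculation gives a -29.8 kcal/mol reaction energy in electronic energy between the minima at the two ends of the path at B3LYP-D3(BJ)/def2-SVP in the gas phase. B3LYP-D3(BJ)/def2-SVP puts this step's reaction energy too high: on the same geometries ωB97M-V/def2-TZVP gives -38.8 kcal/mol.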